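Let us start with what is drawn. The reactant is `Cc1[cH:7][n:8][nH]c1`, a five-membered ring with two neighbouring nitrogens and three carbons. One nitrogen already bears a hydrogen. The other one, N8, bears none and is bonded directly to C7, a ring carbon that carries H7. On the other side of C7 sits the ring carbon with the methyl group. With labels the step is `Cc1c[nH][n:8][cH:7]1>>Cc1[cH+][nH][nH:8][c-:7]1`. Two bonds change: C7-H7 breaks and N8-H7 forms. H7, C7 and N8 are the only reacting atoms, so the transition state is a ring of three atoms. In the product `Cc1[c-:7][nH:8][nH][cH+]1` both nitrogens bear hydrogen, C7 is drawn with a negative charge and the remaining ring carbon that bears a hydrogen is drawn with a positive charge.

What would one expect from these drawings alone? The forecaster reasoned that the hydrogen would have to leave a strong bond to carbon before the nitrogen lone pair could bind it well, so it expected the break to run ahead of the new bond. The forecaster judged the product to be a high-energy tautomer, and it expected a transition state lying late on the path. The forecaster pictured a single slide of one hydrogen, and it expected no plateau and no second event. A bridging hydrogen across a short ring bond should be costly, and the forecaster expected the energy penalty of the product to come on top of that cost.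

Now we walk along the path, and we need our conventions. For the energies, the level is B3LYP-D3(BJ)/def2-SVP in the gas phase and the energies are given in electronic energy, unless something else is named; a barrier is counted from the minimum at the reactant end of the path. For the bonds, bond orders are Wiberg bond orders in the IAO basis and charges are IAO charges.

We look at the start of the stretch and ask where H7 stands between its two partners: 2% into the stretch of the path in which the bonds change, the energy at B3LYP-D3(BJ)/def2-SVP stands at 47.7 kcal/mol; N8-H7 is 1.63 Å long (bond order 0.05), C7-H7 is 1.14 Å long (0.89).

Next we want the top of the profile. Where does it lie? On the position, the blind forecast that the transition state would be late does not hold: this is a central transition state. The height at this level comes out as an 82.0 kcal/mol barrier in electronic energy above the minimum at the reactant end of the path at B3LYP-D3(BJ)/def2-SVP in the gas phase, and beside it stands a 79.6 kcal/mol barrier in electronic energy above the minimum at the reactant end of the path at ωB97M-V/def2-TZVP//B3LYP-D3(BJ)/def2-SVP in the gas phase. On the height, the blind forecast of 68.0 kcal/mol for the barrier in electronic energy above the minimum at the reactant end of the path at B3LYP-D3(BJ)/def2-SVP in the gas phase came out 14.0 kcal/mol too low.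

Past the top we look again at the two distances to H7 and at the energy on the product side: 76% into the stretch of the path in which the bonds change, the energy at B3LYP-D3(BJ)/def2-SVP stands at 76.9 kcal/mol; N8-H7 is 1.08 Å long (bond order 0.72), C7-H7 is 1.55 Å long (0.16).

Two questions are left for the board. On the sequence of the two bonds, the blind forecast that C7-H7 would change before N8-H7 along the path stays open: the calculation does not settle it. On the shape of the path, the forecast that the path would run in one stage holds: the path has a single stage.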